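The forecaster thought at once of a ring of six atoms passing a hydrogen around. I start there too, with the structure in front of me: `[H]/N=[C:1](/N)[CH:9](/[N:10]=[C:5](/O)[NH2:7])[NH2:2]`. H7 sits on N7. N7 is bonded to C5, C5 to N10, N10 to C9, and C9 to C1. That chain is what I have to follow. The products are `[H]/[N:7]=[C:5](O)/[N:10]=[CH:9]\[NH2:2]` and `[H]/N=[CH:1]/N`.

I read off the changes as drawn. N7-H7 breaks. C1-H7 forms. C1-C9 breaks, and the molecule comes apart into two fragments. C5-N7 rises to a double bond. C5-N10 drops to a single bond. C9-N10 rises to a double bond. The amino nitrogen N2 hangs on C9, outside the ring of six.

Now the forecast. The forecaster reasoned that a hydrogen leaving nitrogen should move easily. It thought that the amino group on C9 would support the developing double bond to N10. It reasoned that the conjugation of the emerging fragment should help as well. In the forecaster's view the amidine carbon would accept the hydrogen without large reorganisation. The forecaster argued that breaking a carbon-carbon single bond would still cost energy, so it expected a barrier usual for pericyclic fragmentations, somewhat reduced by the heteroatoms. It expected the carbon-carbon bond at the saddle point to be stretched but not severed. It expected the new bond to hydrogen to be roughly midway in forming. With breaking and forming both about midway, the forecaster concluded that the transition state would be central.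

I go to the geometry. I take the carbon-carbon bond as my starting question. The optimised reactant has a C1-C9 distance of 1.55 Å at the reactant end of the path, and the saddle point has a C1-C9 distance of 2.24 Å at the transition state. On this stretch: the forecast of 2.15 Å for C1-C9 came out 0.09 Å too short, which counts as a hit.

Next the hydrogen. It starts with an N7-H7 distance of 1.02 Å at the reactant end of the path. At the saddle point I find an N7-H7 distance of 1.23 Å at the transition state and a C1-H7 distance of 1.48 Å. The forecast of 1.45 Å for C1-H7 came out 0.03 Å too short, which counts as a hit. The finished bond shows a C1-H7 distance of 1.11 Å at the product end of the path.

How far has each bond come? A convention before I go on: the charges are IAO charges and the bond orders are of Wiberg's kind, in the IAO basis, at B3LYP-D3(BJ)/def2-SVP. C1-C9 has made 68% of its change in bond order at the transition state. N7-H7 has made 41% of its change in bond order, and C1-H7 has made 39% of its change in bond order. I set these two side by side: N7-H7 and C1-H7 are about equally far along at the transition state. Against the carbon-carbon bond, C1-C9 is further along than N7-H7 at the transition state. The ring's other bonds have moved too, with a C5-N7 bond order of 1.35 at the transition state, a C5-N10 bond order of 1.41 and a C9-N10 bond order of 1.30. Outside the ring the computation shows an N2-C9 bond order of 1.23. Over the whole event, the three forming and breaking bonds have made 49% of their change in bond order on average. As to where the saddle point lies, the blind forecast that the transition state would be central holds: the transition state is central.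

What does C1 feel? It carries 0.23 e on C1 at the reactant end of the path and 0.03 e on C1 at the transition state. The migrating hydrogen has 0.27 e on H7 at the reactant end of the path and 0.20 e on H7 at the transition state.

Now the energies. The convention comes in here: unless something else is named, an energy here is an electronic energy at M06-2X/def2-TZVP on geometries from B3LYP-D3(BJ)/def2-SVP in the gas phase, and a barrier is counted from the minimum at the reactant end of the path. The two ends of the path are linked by a reaction energy in electronic energy between the minima at the two ends of the path at M06-2X/def2-TZVP//B3LYP-D3(BJ)/def2-SVP in the gas phase that comes to 1.7 kcal/mol. The climb to the saddle point comes out as a 48.7 kcal/mol barrier in electronic energy above the minimum at the reactant end of the path at M06-2X/def2-TZVP//B3LYP-D3(BJ)/def2-SVP in the gas phase. Concerning that height, the blind forecast of 36.0 kcal/mol for the barrier in electronic energy above the minimum at the reactant end of the path at M06-2X/def2-TZVP//B3LYP-D3(BJ)/def2-SVP in the gas phase came out 12.7 kcal/mol too low.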